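Which bonds change in the step `COC(=O)CC[CH:2]=[O+:4][BH-:3](C)C>>COC(=O)CC[CH2:2][O:4][B:3](C)C`, and how high is its barrier?

H3-C2 forms, B3-H3 breaks and C2-O4 drops to a single bond. As drawn, from left to right, this step is a hydride shift from boron to carbon in the Lewis adduct of a borane and a carbonyl compound.

The reactant `COC(=O)CC[CH:2]=[O+:4][BH-:3](C)C` is one neutral molecule with two formal charges, a plus on O4 and a minus on B3. Its carbonyl part is an aldehyde that carries a methyl ester group at the other end of its chain, and two methylene carbons link the carbonyl carbon of the ester to C2. C2 bears that chain and one hydrogen, and it is doubly bonded to O4. O4 is singly bonded to B3, and this link between O4 and B3 is drawn as a single bond on both sides of the reaction. B3 has four substituents: O4, H3 and two methyl groups. The reacting atoms C2, O4, B3 and H3 are thus joined as an open chain of four atoms, with C2 and H3 at its ends and three bonds between them. The ester group, the two methylene carbons and the two methyl groups hold none of the bonds that change, and one molecule gives one molecule.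

In the product `COC(=O)CC[CH2:2][O:4][B:3](C)C`, the new bond puts H3 on C2, which now bears two hydrogens and is singly bonded to O4. O4 and B3 carry no formal charge, and B3 now has three substituents: O4 and its two methyl groups.

Geometries from B3LYP-D3(BJ)/def2-SVP; on them electronic energies in the gas phase, barriers from the reactant at its lowest located minimum. 12.7 kcal/mol at B3LYP-D3(BJ)/def2-SVP, 12.4 kcal/mol at ωB97M-V/def2-TZVP: this step's barrier moves by -0.3 kcal/mol between the two. Eight of ten of the 120 steps of its class computed alike show a move between -2.6 kcal/mol and -0.8 kcal/mol, with a median of -1.8 kcal/mol: this step lies over the upper end of that span. The barrier at B3LYP-D3(BJ)/def2-SVP with the class's median added came within 1.0 kcal/mol of the barrier at ωB97M-V/def2-TZVP in eight of ten or more of these steps: allow for as much on a next step of the class. On this step itself 12.7 kcal/mol with the median added gives 10.9 kcal/mol, 1.5 kcal/mol from the 12.4 kcal/mol at ωB97M-V/def2-TZVP: outside that allowance; with nothing added the two barriers lie 0.3 kcal/mol apart; this step is one of the 120 steps counted.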